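The bonds to break in `N#CC/C=[C:4]1/[CH2:1][C:8](=O)[O:7]1>>N#CCC=[C:4]=[CH2:1].O=[C:8]=[O:7]` are C1-C8 and O7-C4, and no bond joins a new pair of atoms. The step drawn here, read from left to right, is a loss of carbon dioxide from a 4-alkylidene beta-lactone to an allene. The reactant `N#CC/C=[C:4]1/[CH2:1][C:8](=O)[O:7]1` is built on a four-membered ring of C1, C4, O7 and C8. C1 is a ring methylene carbon bonded to C4 and C8. C8 is a carbonyl carbon, and its ring partner O7 is the ring oxygen. C4 bears an exocyclic double bond to a carbon that carries one hydrogen and a methylene group with the cyano group on it. The product side holds two separate molecules. In the allene `[CH2:1]=[C:4]=CCC#N`, C4 is the central carbon and C1 is a methylene end. Carbon dioxide `O=[C:8]=[O:7]` consists of C8, O7 and the carbonyl oxygen of the reactant, with C8 at its centre. C1-C4 rises to a double bond, and C8-O7 rises to a double bond. The comparison is of electronic energies in the gas phase; one set of geometries, optimised at B3LYP-D3(BJ)/def2-SVP, serves both levels; each reaction energy is taken between the separate, relaxed molecules of the two sides. The reaction energy of this step is 1.1 kcal/mol at B3LYP-D3(BJ)/def2-SVP, -4.9 kcal/mol at B3LYP-D3(BJ)/def2-TZVP; that is a shift of -6.0 kcal/mol; so the reaction energy changes sign with the level. For this class (60 counted steps), the same change of level shifts the reaction energy by -6.2 kcal/mol in the median, by -7.3 kcal/mol to -5.8 kcal/mol in eight of ten; this step is among those counted and lies inside that span. On a further step of the class, the reaction energy at B3LYP-D3(BJ)/def2-TZVP is estimated as the one at B3LYP-D3(BJ)/def2-SVP less 6.2 kcal/mol, usually to within 1.1 kcal/mol (how far the span above reaches from its median); that margin is on the change of level alone. For this step the rule yields 1.1 kcal/mol less 6.2 kcal/mol, that is -5.1 kcal/mol, where B3LYP-D3(BJ)/def2-TZVP gives -4.9 kcal/mol, a gap of 0.2 kcal/mol, inside the margin.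

How often such an estimate holds was counted on some computed cases of the class; for further cases it may hold less often.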